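`CS[C:6](=[S:2])[O:4][CH2:8][CH2:1]CC#N>>CS[C:6]([SH:2])=[O:4].N#CC[CH:1]=[CH2:8]`

`CS[C:6](=[S:2])[O:4][CH2:8][CH2:1]C=O>>CS[C:6]([SH:2])=[O:4].O=C[CH:1]=[CH2:8]`

One class holds both reactions shown: taken from left to right as drawn, either one is a Chugaev elimination.

The cyanomethyl member and the formyl member share one working end: a methylthio group on C6, S2 double-bonded to C6, and O4 single-bonded to C6 and tied through C8 to C1, which carries H1. That single molecule is the left-hand side of each reaction. The right-hand side is two separate molecules. One, the same in both members, holds C6, S2, O4, H1 and the methylthio group. The other is an alkene holding C1 and C8. The right-hand side has one new bond to hydrogen, H1-S2. Two bonds are gone, H1-C1 and C8-O4. C1-C8 rises to a double bond, O4-C6 rises to a double bond, and C6-S2 drops to a single bond. The one change from member to member is the group on C1. In the cyanomethyl member, a methylene carbon bonded to C1 holds the cyano group. In the formyl member, the carbonyl carbon of the formyl group is bonded to C1. On both sides of each reaction, this group sits directly on C1, an atom whose bonds change, and C8 is the neighbour of C1.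

Lower means further towards the negative; at 1.0 kcal/mol or less apart, two reaction energies are too close to call; the same structures, those optimised in the gas phase, are used in both media; one definition serves both members: right-hand side less left-hand side, taken between the separate, relaxed molecules of the two sides; the reaction energies compared are electronic ones, from the single level B3LYP-D3(BJ)/def2-SVP.

The reaction energies in the gas phase are 16.0 kcal/mol (the cyanomethyl member) and 12.6 kcal/mol (the formyl member): a difference of 3.4 kcal/mol, and the formyl member lies lower.

In a conductor-like polarizable continuum model of toluene the reaction energy of the cyanomethyl member is 15.6 kcal/mol and that of the formyl member 11.9 kcal/mol, so that the formyl member lies 3.7 kcal/mol lower.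

Subtracting the cyanomethyl member's reaction energy from the formyl member's gives the energy of a formal exchange: the formyl member's reaction forwards, the cyanomethyl member's backwards.

Between the gas phase and the conductor-like model of toluene the shifts in reaction energy are -0.4 kcal/mol for the cyanomethyl member, -0.7 kcal/mol for the formyl member; the difference reads -3.4 kcal/mol in the gas phase and -3.7 kcal/mol in the conductor-like model of toluene and so changes by 0.3 kcal/mol.

From 92 reactions of this class 75 pairs were formed and counted: the median shift of a reaction energy is 0.6 kcal/mol in size, the median change of a difference 0.2 kcal/mol; eight in ten differences change by 0.5 kcal/mol or less; for the 61 pairs that can be ranked in the gas phase, the ranking in the conductor-like model of toluene is the same in 60, reversed in none and too close to call in 1; that count includes this pair.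

If a further pair from the class is to be judged, estimate the difference in the conductor-like model of toluene by the one in the gas phase; eight times out of ten the two lie within 0.5 kcal/mol; the ranking is kept in 60 of 61 ranked pairs; one reaction energy alone shifts by 0.6 kcal/mol in the median, at least double the 0.2 kcal/mol of a difference; agreement between the two settings is counted; the accuracy of the continuum model is a separate matter.

Carried over unchanged, this pair's difference would be off by 0.3 kcal/mol, within the 0.5 kcal/mol allowed; and the formyl member keeps the lower reaction energy from the gas phase to the conductor-like model of toluene.

How often such an estimate holds was counted on some computed cases of the class; for further cases it may hold less often.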